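The bonds to be made and broken in this step are named by the atom labels of the reaction as drawn, `CC(C)=[C:2]=[O:5].O=[C:3]=[CH:7]Br>>CC(C)=[C:2]1[O:5][C:3](=O)[C@H:7]1Br`. As drawn, from left to right, this step is a [2+2] cycloaddition of two ketenes to a 4-alkylidene beta-lactone (the diketene type). Two bonds form, C7-C2 and C3-O5, and nothing in either partner breaks outright. The other two changes are changes of bond order: C7-C3 drops to a single bond, and C2-O5 drops to a single bond. Each ketene therefore gives up one of its double bonds to the new ring, and the two partners do so in different ways. The ketene `CC(C)=[C:2]=[O:5]` enters through its carbon-oxygen double bond, C2-O5. Here C2 is the central carbon of the cumulated chain, double-bonded to O5 and to the carbon that carries two methyl groups. The ketene `O=[C:3]=[CH:7]Br` enters through its carbon-carbon double bond, C7-C3. Here C3 is the central carbon, double-bonded to its own oxygen and to C7, while C7 is the terminal carbon and carries one hydrogen and one bromine atom. The new bonds link these two pairs crosswise: C7 is joined to C2, and O5 is joined to C3. The product `CC(C)=[C:2]1[O:5][C:3](=O)[C@H:7]1Br` has a four-membered ring. Going round that ring one passes C2, O5, C3 and C7, and returns to C2. What the reacting atoms bear is plain from the drawing. C2 keeps its double bond to the carbon with the two methyl groups, and this double bond now stands outside the ring. C3 keeps its double bond to the oxygen that came with it and becomes the carbonyl carbon of the lactone. O5 carries nothing beyond its two ring bonds, to C2 and C3. C7 is the one ring carbon with four single bonds, and it is drawn with a defined configuration. The bromine atom stands directly on C7, a reacting atom, and the one hydrogen among the labelled atoms stands there as well. The two methyl groups stand one atom away from C2, on the carbon double-bonded to it.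

At B3LYP-D3(BJ)/def2-SVP in the gas phase: electronic energies, counted from the complex of the two partners; a bond's progress is the share made of its change in Wiberg bond order between the path's two ends. The barrier comes to 24.6 kcal/mol, the reaction energy to -29.7 kcal/mol. The saddle point in numbers: C7-C2 1.99 Å (bond order 0.41) and C3-O5 2.14 Å (bond order 0.20). There the two forming bonds have come 30% of their way on the mean; in its class, 251 steps computed alike, the median is 33% and eight of ten lie between 26% and 44%: this step lies inside that span. Of these steps the half with a reaction energy of -30.8 kcal/mol or under has its saddle points at a median of 28%, the other half at 39%: in this class the bonds have come less far at the saddle points of the more downhill steps; this step is of the less downhill half. Its class beside two others computed alike, in the order of their median reaction energies; each gives that median and the median of how far the bonds have come at the saddle points: a 1,3-dipolar cycloaddition of a nitrile imine to an alkene, 273 steps: -56.0 kcal/mol, 23%; this step's class, 251 steps: -30.8 kcal/mol, 33%; a retro-hetero-Diels-Alder loss of carbon dioxide from a 3,6-dihydro-2-pyranone to a diene, 409 steps: -0.4 kcal/mol, 53%. Over the steps of this step's class the bond in C7-C2's place is the further along at the saddle point in 97 of every 100, the one in C3-O5's place in 0; in 3 the two are level or no call can be made; in this step C7-C2 is the further along.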